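The bonds to be made and broken are named by the labels of `Fc1cccc([C:2]#[N+:3][N-:7][C:6](c2ccccc2)=[O:1])c1>>Fc1cccc(-[c:2]2[o:1][c:6](-c3ccccc3)[n:7][n:3]2)c1`: C2-O1 is the new bond, no bond between labelled atoms comes apart, and N7-C6, C2-N3 and C6-O1 remain as connections whose order changes. The open-chain reactant is `O=C([N-][N+]#Cc1cccc(F)c1)c1ccccc1` and the ring product is `Fc1cccc(-c2nnc(-c3ccccc3)o2)c1`. As drawn, from left to right, this step is a ring closure of an N-acyl nitrile imine to a 1,3,4-oxadiazole.

Start at the reactant. Reading along the chain, C2 is joined to N3 by a triple bond, N3 is joined to N7, N7 to C6, and C6 carries O1 as a carbonyl oxygen. The formal charges stand on the two nitrogens: plus on N3, minus on N7. C2 has a substituent of its own, a phenyl ring that carries fluorine at the meta position. C6 bears an unsubstituted phenyl ring, so C6, O1 and this ring make up a benzoyl group on N7. Neither nitrogen bears any group beyond its neighbours in the chain, and no reacting atom carries a hydrogen.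

The account of the step can be kept to what the drawings show. O1 becomes bonded to C2, and C2-O1 closes the ring. The product holds a five-membered ring. Going round it, one meets C2, O1, C6, N7 and N3, and then C2 again. Every ring atom comes from the chain of the reactant, and the nitrogen-nitrogen bond is carried through as a ring bond. Written with alternating bonds, the ring has its double bonds at C2-N3 and N7-C6. C6-O1 drops to a single bond, N7-C6 rises to a double bond, and C2-N3 goes from the triple bond of the reactant to a double bond in the ring. Both formal charges are gone in the product, which as drawn is neutral at every atom. The drawings give these two ends and nothing between them; in the calculation, a path runs from the saddle point down to both. At the product end, the fluorinated ring stands on C2 and the plain phenyl ring on C6, one on either side of O1, with N3 bonded to C2 and N7 bonded to C6.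

A bond's progress is the share made of its change in Wiberg bond order from end to end of the path; the energies, electronic, in the gas phase, at B3LYP-D3(BJ)/def2-SVP, count from the minimum at the reactant end of the path. The step has a barrier of 6.5 kcal/mol and a reaction energy of -32.7 kcal/mol. The saddle point in numbers: C2-O1 2.30 Å (bond order 0.21). At the saddle point the forming bond has come 16% of its way; its class, 44 steps computed alike, has a median of 16%, with eight of ten from 16% to 17%: this step lies at the lower edge of that span, within a point of its end. Halved at the median of their reaction energies, -31.9 kcal/mol, these steps show a median of 16% at the saddle points of the more downhill half and of 17% in the other half: within a point of each other: in this class the two halves do not part; this step is of the more downhill half. From class to class: of the 116 classes computed alike, the third whose median reaction energies are the most downhill (-107.7 kcal/mol to -31.9 kcal/mol) has its classes' saddle points at a median of 27%, the middle third 40%, the third at the uphill end (-6.0 kcal/mol to +37.8 kcal/mol) 51%; this step's class, at -31.9 kcal/mol, is of the first third; for related steps textbooks know this direction, the more downhill the earlier the saddle point, as the Hammond postulate. In this step's class the bonds have come within one point of the class's median in eight of ten or more of the steps: so much to allow for on a next step of the class. With the geometries unchanged, a better level, ωB97M-V/def2-TZVP, gives this step a reaction energy of -41.6 kcal/mol. At ωB97M-V/def2-TZVP the median reaction energy for this step's class would be about -41 kcal/mol in place of -31.9 kcal/mol.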